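`C[c:4]1[n:6][n:11][cH:9][n:1][n:7]1.O=C/[CH:10]=[CH:3]/C(F)(F)F>>C[C@@:4]12[N:6]=[N:11][C@@H:9]([N:1]=[N:7]1)[C@@H:10](C=O)[C@@H:3]2C(F)(F)F`

`C[c:4]1[n:6][n:11][cH:9][n:1][n:7]1.CC/[CH:3]=[CH:10]/C=O>>CC[C@H:3]1[C@@:4]2(C)[N:6]=[N:11][C@H:9]([N:1]=[N:7]2)[C@@H:10]1C=O`

One class holds both reactions shown: taken from left to right as drawn, either one is a Diels-Alder reaction of an azine with an alkene or allene.

The group on C3 is the one change between the two reactions: a trifluoromethyl group in the trifluoromethyl member, an ethyl group in the ethyl member. On the left-hand side of each reaction stand two molecules. One is a six-membered ring of C4, N6, N11, C9, N1 and N7, with a methyl group on C4 and a hydrogen on C9. The other is an open-chain alkene whose double bond joins C3 and C10, with a formyl group on C10 and the varied group on C3. The right-hand side holds one bicyclic molecule, in which C4 and C9 are bridgeheads joined by three two-atom bridges: N6-N11, N7-N1 and C3-C10. Two bonds form, C4-C3 and C9-C10, and no bond breaks as drawn. The double bond of the alkene is gone: C3-C10 drops to a single bond. Within the nitrogen-containing ring, N7-N1 and N6-N11 rise to double bonds, while C4-N6, C4-N7, N1-C9 and N11-C9 drop to single bonds. In both members the varied group stands directly on an atom whose bonds change. On the left-hand side that atom, C3, is a carbon of the alkene double bond; on the right-hand side it is a ring carbon bonded to C4 and C10.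

Lower means more negative or less positive, and a lower member is named only where the two differ by more than 1.0 kcal/mol; reactants and products keep the structures optimised at B3LYP-D3(BJ)/def2-SVP, at whichever level their energy is computed; either member's reaction energy is a difference between the separate, relaxed molecules of the two sides: right-hand side less left-hand side; the reaction energies compared are electronic ones, for the gas phase.

For the reaction energy at B3LYP-D3(BJ)/def2-SVP the calculation returns -19.8 kcal/mol for the trifluoromethyl member and -16.6 kcal/mol for the ethyl member, so that the trifluoromethyl member lies 3.2 kcal/mol lower.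

At B3LYP-D3(BJ)/def2-TZVP the reaction energy of the trifluoromethyl member is -11.9 kcal/mol and that of the ethyl member -10.3 kcal/mol: a difference of 1.6 kcal/mol, and the trifluoromethyl member lies lower.

On paper, the ethyl member's reaction forwards and the trifluoromethyl member's backwards add up to an exchange, whose energy is the ethyl member's reaction energy less the trifluoromethyl member's.

As the level changes, the trifluoromethyl member's reaction energy shifts by +7.9 kcal/mol, the ethyl member's by +6.3 kcal/mol; with its sign, the difference is +3.2 kcal/mol before and +1.6 kcal/mol after the change, 1.6 kcal/mol apart.

From 277 reactions of this class 319 pairs were formed and counted: a reaction energy shifts by 5.9 kcal/mol in the median, a difference by 0.6 kcal/mol (sizes only); eight in ten differences change by 1.2 kcal/mol at most; for the 233 pairs that can be ranked at B3LYP-D3(BJ)/def2-SVP, the ranking at B3LYP-D3(BJ)/def2-TZVP is the same in 206, reversed in none and too close to call in 27; the pairs counted for the class include this pair.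

For a pair of the class that was not counted, the difference at B3LYP-D3(BJ)/def2-TZVP can be put equal to the one at B3LYP-D3(BJ)/def2-SVP, a rule that is off by 1.2 kcal/mol or less eight times out of ten; in 206 of the 233 ranked pairs the lower member stays the same; a difference changes by 0.6 kcal/mol in the median, a reaction energy on its own shifts by 5.9 kcal/mol: at least twice as much; what is measured is the change of level, not the error of either level.

Held against that rule, this pair's difference changes by 1.6 kcal/mol, outside the rule's 1.2 kcal/mol; at B3LYP-D3(BJ)/def2-SVP as at B3LYP-D3(BJ)/def2-TZVP, the lower reaction energy belongs to the trifluoromethyl member.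

How often such an estimate holds was counted on some computed cases of the class; for further cases it may hold less often.

For steps of this kind the more reliable ωB97M-V/def2-TZVP puts the reaction energy about 10 kcal/mol lower than B3LYP-D3(BJ)/def2-TZVP does.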